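The ring in which the bonds change holds five atoms, and the reaction as drawn shows where they come from: `c1ccc([CH:4]=[N+:1]=[N-:5])cc1.FC(F)(F)[C:6]#[N:8]>>FC(F)(F)[C:6]1=[N:8][N:5]=[N:1][C@@H:4]1c1ccccc1`. C4 carries the phenyl group and a hydrogen. It is bonded to N1, which is bonded in turn to the end nitrogen N5. C6 carries the trifluoromethyl group and is triple-bonded to N8. The new bonds are C4-C6 and N5-N8, and they close the ring through C4, N1, N5, N8 and C6. C4-N1 drops to a single bond. C6-N8 ends as a double bond in the product. As drawn, from left to right, this step is a 1,3-dipolar cycloaddition of a diazo compound to a nitrile.

A chemist who wants to judge this step asks for its barrier, and one saddle point can answer with several numbers. How high does it stand in bare electronic energy? Where does it stand once the vibrations of the molecules are counted? Which starting point does the count use, the two molecules apart or the two molecules lying together? And where does the path end?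

Energies are given in electronic energy at ωB97M-V/def2-TZVP//B3LYP-D3(BJ)/def2-SVP in the gas phase, unless something else is named, and a barrier is counted from the separated molecules. For this saddle point the calculation gives a barrier of 11.4 kcal/mol in electronic energy above the separated molecules at ωB97M-V/def2-TZVP//B3LYP-D3(BJ)/def2-SVP in the gas phase. The next kind of energy brings in the zero-point term, and there the step shows a barrier of 12.4 kcal/mol in electronic energy with zero-point energy above the separated molecules at ωB97M-V/def2-TZVP//B3LYP-D3(BJ)/def2-SVP in the gas phase. With enthalpy the figure is a barrier of 12.0 kcal/mol in enthalpy above the separated molecules at ωB97M-V/def2-TZVP//B3LYP-D3(BJ)/def2-SVP in the gas phase.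

The free energy of activation is the difference in free energy between the transition state and the starting point, the quantity that enters the rate constant of the step. A harmonic treatment gives a barrier of 24.5 kcal/mol in free energy (harmonic, 1 atm) above the separated molecules at ωB97M-V/def2-TZVP//B3LYP-D3(BJ)/def2-SVP in the gas phase. Low modes handled after Grimme give a barrier of 25.7 kcal/mol in free energy (low modes after Grimme, 1 atm) above the separated molecules at ωB97M-V/def2-TZVP//B3LYP-D3(BJ)/def2-SVP in the gas phase. With the standard state changed as well, that treatment gives a barrier of 23.8 kcal/mol in free energy (low modes after Grimme, 1 M) above the separated molecules at ωB97M-V/def2-TZVP//B3LYP-D3(BJ)/def2-SVP in the gas phase. The harmonic treatment on that standard state gives a barrier of 22.7 kcal/mol in free energy (harmonic, 1 M) above the separated molecules at ωB97M-V/def2-TZVP//B3LYP-D3(BJ)/def2-SVP in the gas phase.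

All of these count from the separated molecules. A second zero brings a barrier of 15.9 kcal/mol in electronic energy above the complex of the two partners at ωB97M-V/def2-TZVP//B3LYP-D3(BJ)/def2-SVP in the gas phase. The free-energy counterpart with the Grimme treatment is a barrier of 18.0 kcal/mol in free energy (low modes after Grimme, 1 M) above the complex of the two partners at ωB97M-V/def2-TZVP//B3LYP-D3(BJ)/def2-SVP in the gas phase. How far apart do the two zeros lie? Counted from the complex of the two partners the barrier in electronic energy at B3LYP-D3(BJ)/def2-SVP in the gas phase is 6.1 kcal/mol higher than counted from the separated molecules. Keep basis-set superposition in mind: with a double-zeta basis, partners that sit close use each other's basis functions, so the complex and the saddle point both come out a few kcal/mol too low relative to the separated molecules.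

Where does the step lead? The path has a -8.2 kcal/mol reaction energy in electronic energy between the minima at the two ends of the path at B3LYP-D3(BJ)/def2-SVP in the gas phase. The path has a -14.8 kcal/mol reaction energy in electronic energy between the minima at the two ends of the path at ωB97M-V/def2-TZVP//B3LYP-D3(BJ)/def2-SVP in the gas phase.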